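Which bonds have to be made and which broken in `C/[N+:6]([CH2-:1])=[CH:3]/C#N.C[C:4]#[C:9]Br>>C[N:6]1[CH2:1][C:4](C)=[C:9](Br)[C@H:3]1C#N`? Two bonds form, C3-C9 and C1-C4, and each joins a carbon of one molecule to a carbon of the other. No bond between two atoms is lost outright. The triple bond C9-C4 drops to a double bond. C1-N6 is drawn as a single bond on both sides of the arrow.

The step drawn here, read from left to right, is a 1,3-dipolar cycloaddition of an azomethine ylide to an alkyne.

What is the ylide? In `[CH2-:1]/[N+:6](C)=[CH:3]\C#N` the three atoms that take part are C1, N6 and C3. C1 is a methylene end with two hydrogens, and it bears the formal negative charge. N6 bears the formal positive charge, carries a methyl group and is joined to C1 by a single bond and to C3 by a double bond. C3 is the other end, with one hydrogen and a cyano group.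

What is its partner? In `C[C:4]#[C:9]Br` the two reacting atoms are the carbons of the triple bond, and they carry no hydrogen. C4 bears a methyl group and C9 bears a bromine atom. Each of the two carbons thus has one substituent, and the substituents differ.

Which end meets which? The methylene end C1 bonds to C4, the carbon with the methyl group. The cyano-bearing C3 bonds to C9, the carbon with the bromine atom. The cyano group and the bromine atom therefore end up on neighbouring ring carbons, and the methyl group on C4 stands next to the methylene carbon.

What comes out? The product `C[C:4]1=[C:9](Br)[C@@H:3](C#N)[N:6](C)[CH2:1]1` is a neutral five-membered ring, and the formal charges of the ylide are gone. Going round it, the ring atoms are N6, C1, C4, C9 and C3. N6 is now bound by single bonds to three carbons: its methyl group, C1 and C3. C4 and C9 stay joined by a double bond inside the ring and keep their methyl group and bromine atom. C3 now carries four different groups, its hydrogen, the cyano group, N6 and C9, and it is a stereocentre as drawn. The cyano group and the methyl groups come through as they were.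

At B3LYP-D3(BJ)/def2-SVP in the gas phase: electronic energies, counted from the complex of the two partners; a bond's progress is the share made of its change in Wiberg bond order between the path's two ends. This step's barrier is 10.5 kcal/mol and its reaction energy -69.1 kcal/mol. The saddle point in numbers: C3-C9 2.50 Å (bond order 0.19) and C1-C4 2.45 Å (bond order 0.21).

At the saddle point the two forming bonds have come 20% of their way on the mean; its class, 123 steps computed alike, has a median of 21%, with eight of ten from 15% to 23%: this step lies inside that span. Halved at the median of their reaction energies, -67.2 kcal/mol, these steps show a median of 19% at the saddle points of the more downhill half and of 22% in the other half: in this class the bonds have come less far at the saddle points of the more downhill steps; this step is of the more downhill half. Beside two other classes computed alike, from the most downhill on, each with its median reaction energy and the median of how far the bonds have come at its saddle points: this step's own class, 123 steps: -67.2 kcal/mol, 21%; 90 steps of the kind a Wolff rearrangement: -23.2 kcal/mol, 40%; 284 steps of the kind a four-electron ring opening of a 1-azetine: -6.2 kcal/mol, 46%. A next step of this step's class has 6 points to allow for around the class's median: eight of ten or more of its steps keep within that; less far the more downhill that next step is. At the more reliable ωB97M-V/def2-TZVP the median reaction energy for the Wolff rearrangement would be about -33 kcal/mol in place of -23.2 kcal/mol.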